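Two bonds form in `C[C:9](C)=[N+:3]=[N-:6].c1coc([C:2]#[CH:4])n1>>C[C:9]1(C)[N:3]=[N:6][CH:4]=[C:2]1c1ncco1`: C9-C2 joins the carbon end of the dipole to the inner alkyne carbon, and N6-C4 joins the terminal nitrogen to the terminal alkyne carbon; no bond breaks outright. One partner is a diazo compound: C9 carries two methyl groups and is double-bonded to N3, the central nitrogen with a formal positive charge, and N3 is double-bonded to N6, the end nitrogen with a formal negative charge. The other partner is a terminal alkyne: C2 and C4 are joined by a triple bond, C4 carries the one alkyne hydrogen, and C2 carries an oxazole ring through the ring carbon that lies between its oxygen and its nitrogen. In the reaction C9-N3 drops to a single bond, which leaves C9 with four single bonds, and C2-C4 drops to a double bond. The product holds a new ring of five atoms, and both formal charges are gone. For this reaction's class there is a card (the numbers of one class's reactions, counted together), made from 44 reactions that we computed ourselves; as drawn, each is a 1,3-dipolar cycloaddition of a diazo compound to an alkyne; they all pair a diazo compound with a terminal alkyne; of each the card counts the path that bonds the substituted carbon of the alkyne to the carbon end of the dipole. At ωB97M-V/def2-TZVP//B3LYP-D3(BJ)/def2-SVP in the gas phase, all energies are electronic; a barrier counts from the separated molecules. Eight of ten barriers of the card lie between 12.3 kcal/mol and 18.8 kcal/mol; the median is 15.3 kcal/mol. Tried on its own members, each left out in turn, the median of the others misses the calculated barrier by 2.6 kcal/mol on the mean; 55% of these estimates lie within two kcal/mol. For this reaction the estimate, the median of the other members, is 15.6 kcal/mol. This reaction's calculated barrier is 6.7 kcal/mol. This barrier lies under the lower end of the span in which eight of ten of the card's barriers lie. The estimate missed by 8.9 kcal/mol, too high; that is larger than the card's mean error of 2.6 kcal/mol. At the saddle point, C9-C2: between 2.24 Å and 2.34 Å in eight of ten of the card's reactions, 2.27 Å by the card's estimate, 2.36 Å in the calculation; N6-C4: between 2.12 Å and 2.33 Å in eight of ten of the card's reactions, 2.30 Å by the card's estimate, 2.29 Å in the calculation.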